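`COC(=O)[c:1]1c(=O)o[cH:2][cH:8][cH:3]1.CC(=O)O[CH:4]=[CH2:6]`

We have two bonds to make on this board, C1-C6 and C2-C4, and no bond has to break, in `COC(=O)[c:1]1c(=O)o[cH:2][cH:8][cH:3]1.CC(=O)O[CH:4]=[CH2:6]>>COC(=O)[C@@:1]12C(=O)O[C@@H:2]([CH:8]=[CH:3]1)[C@H:4](OC(C)=O)[CH2:6]2`. As drawn, from left to right, this step is a Diels-Alder reaction of a 2-pyrone with an alkene.

Let us read the left side atom by atom. The ring partner is a six-membered ring of five carbons and one oxygen. C1 carries the methyl ester group and stands next to the ring carbonyl carbon; that carbon is joined to the ring oxygen, and the ring oxygen is joined to C2. From C2 the ring runs on through C8 and C3 back to C1. So C1 and C2 are the two ring carbons that take up new partners, and they lie across the ring from each other.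

The other partner is a two-carbon alkene: C4 carries the acetyloxy group through its oxygen, and C6 is the methylene end. C6 goes to C1, the carbon with the ester group, and C4 goes to C2, the carbon on the ring oxygen.

On the right side C1 and C2 are joined by three bridges of two atoms each: the carbonyl carbon with the ring oxygen, C3 with C8, and C6 with C4. In that drawing C3-C8 rises to a double bond, C1-C3 and C8-C2 drop to single bonds, and C6-C4 drops to a single bond. The ester group stays on C1 and the acetyloxy group stays on C4.

Two conventions go on the board now. For the bonds, the charges are IAO charges and the bond orders are of Wiberg's kind, in the IAO basis. For the heights, energies are given in electronic energy at B3LYP-D3(BJ)/def2-SVP in the gas phase, unless something else is named, and a barrier is counted from the complex of the two partners.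

Where on the path does the transition state lie? The transition state comes at 49% of the stretch of the path in which the bonds change. How far have the bond changes come at that point? Judged by how far the bond changes have come at the transition state, 42% on average (under 40% early, over 60% late), the transition state is central; the per cent of the stretch says where it lies on the way, which is another measure. Along the path the bonds change in one stage.

How high is that saddle point? The calculation gives a barrier of 26.4 kcal/mol in electronic energy above the complex of the two partners at B3LYP-D3(BJ)/def2-SVP in the gas phase, and beside it stands a barrier of 28.2 kcal/mol in electronic energy above the complex of the two partners at ωB97M-V/def2-TZVP//B3LYP-D3(BJ)/def2-SVP in the gas phase.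

What do the pairs C1, C6 and C2, C4 look like at the saddle point? At 49% of the stretch of the path in which the bonds change the electronic energy at B3LYP-D3(BJ)/def2-SVP in the gas phase is 26.4 kcal/mol above the complex of the two partners, with C1-C6 at 2.18 Å (bond order 0.40), C2-C4 at 2.17 Å (0.40).

Now we stay with C1-C6 and C2-C4 and go on along the path, where at 95% of that stretch the energy is -4.2 kcal/mol, with C1-C6 at 1.75 Å (bond order 0.87), C2-C4 at 1.67 Å (0.90).

At 95% of that stretch the path is not yet at its end: the energy there lies 11.5 kcal/mol above the minimum at the product end of the path. For the whole step the calculation gives a reaction energy of -15.7 kcal/mol in electronic energy between the minima at the two ends of the path at B3LYP-D3(BJ)/def2-SVP in the gas phase. On the same geometries the more reliable ωB97M-V/def2-TZVP gives this step a reaction energy of -24.6 kcal/mol.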